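Question: in `O=[N+]([O-])c1cccc([C@H:4]2[CH:1]=[CH:3][CH2:9][S@@:8](=O)[O:6]2)c1>>O=[N+]([O-])c1cccc(/[CH:4]=[CH:1]\[CH:3]=[CH2:9])c1.O=[S:8]=[O:6]`, which bonds change, what barrier does the calculation give for this step, and where does that barrier stand among steps of its class?

C9-S8 and C4-O6 are the two bonds that have to be broken, and every other change falls on bonds already present: C9-C3, C1-C4, O6-S8 and C3-C1. As drawn, from left to right, this step is a retro-hetero-Diels-Alder loss of sulfur dioxide from a sultine to a diene.

The reactant holds a six-membered ring of C4, C1, C3, C9, S8 and O6. C4 is bonded to O6 and C1 and bears one hydrogen and the aryl group, a phenyl ring with a nitro group meta to the point of attachment. C1 and C3 share the one carbon-carbon double bond of the ring, and each carries one hydrogen. C9 is a methylene group between C3 and the sulfur. S8 is bonded to C9 and O6 and bears one further oxygen outside the ring, drawn with a double bond. C4 and S8 are both drawn as stereocentres.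

With C9-S8 and C4-O6 broken, the ring is open and two molecules stand in its place. C9-C3 rises to a double bond, C1-C4 rises to a double bond, and C3-C1 drops to a single bond. C9 is now a methylene end of the diene, and C4 bears the aryl group, drawn cis to C3 across C1-C4. O6-S8 rises to a double bond, so S8 departs with its two oxygens as sulfur dioxide. The nitro group and the phenyl ring stay as drawn.

The geometries come from B3LYP-D3(BJ)/def2-SVP; the barriers, electronic energies in the gas phase, count from the reactant at its lowest located minimum. The path computed for this step runs through the exo saddle point. +0.2 kcal/mol: by so much this step's barrier moves from M06-2X/def2-TZVP, 26.6 kcal/mol, to ωB97M-V/def2-TZVP, 26.8 kcal/mol. The 78 steps of its class computed alike show -0.1 kcal/mol in the median for that change, eight of ten between -0.9 kcal/mol and +0.5 kcal/mol: this step lies inside that span. A small median move, -0.1 kcal/mol: on a next step of this class computed alike allow for 0.8 kcal/mol around the barrier at M06-2X/def2-TZVP with the median added: so near the sum came to the barrier at ωB97M-V/def2-TZVP in eight of ten or more of these steps. This step's own sum, 26.5 kcal/mol, misses its barrier at ωB97M-V/def2-TZVP by 0.3 kcal/mol: within the allowance.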